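Notes to self on this cycloaddition. On seeing the two structures, the forecaster thought of a ring closure in which a four-carbon unit and a two-carbon unit would join in one go. What can be read off the drawings comes next. The reaction is `Br[C:6]([CH:5]=[CH2:3])=[CH2:2].COC(=O)[C:1](F)=[CH2:4]>>COC(=O)[C@:1]1(F)[CH2:3][CH:5]=[C:6](Br)[CH2:2][CH2:4]1`, and partner A is `[CH2:3]=[CH:5][C:6](=[CH2:2])Br`, which bears C2, C3, C5 and C6, and partner B is `[CH2:4]=[C:1](F)C(=O)OC`, which bears C1 and C4. C3-C1 forms and C2-C4 forms, which closes a six-membered carbocycle. C3-C5, C6-C2 and C1-C4 each drop to a single bond, and C5-C6 rises to a double bond. C1 bears the fluorine and the ester group, C4 is a methylene end, and C6 bears the bromine.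

Now the reasoning behind the guesses. The forecaster reasoned that the uneven substitution should make the two new bonds unequal at the saddle point. It reasoned that C1 would be the harder carbon to reach because it carries two groups and would become quaternary, so that the bond to it should stay the longer of the two. The forecaster argued that the bromine on C6 would polarise its partner toward C2, so that C2 should be the more nucleophilic end. The bond from C2 to the bare methylene C4 was therefore expected to be the shorter and more developed one. On the barrier, the forecaster judged that both molecules would be only mildly activated and that joining two molecules into one should carry an entropy cost. With one bond expected to be partly made and the other scarcely started, the forecaster concluded that the reactants would still be largely intact at the top of the path.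

On to the optimised saddle point, where the reacting atoms form a ring of six atoms in the endo arrangement, with the ester carbonyl group s-cis to the reacting double bond beside it. At the quaternary end the geometry has a C3-C1 distance of 2.48 Å at the transition state. For that distance, the forecast of 2.55 Å for C3-C1 is 0.07 Å longer than the calculated value and counts as a hit. At the methylene end the structure shows a C2-C4 distance of 2.08 Å. The forecast of 2.12 Å for C2-C4 is 0.04 Å longer than the calculated value and counts as a hit.

A convention before the bond orders: bond orders are Wiberg bond orders in the IAO basis and charges are IAO charges, at B3LYP-D3(BJ)/def2-SVP. By that measure C3-C1 has covered 23% of the way to its product bond order at the transition state, and C2-C4 has covered 45% of the way to its product bond order. Over the pair, the two forming bonds have made 34% of their change in bond order on average. As to where the saddle point sits on the path, the blind forecast that the transition state would be early holds: this is an early transition state.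

The energy is left. Convention for my later self: unless something else is named, an energy here is a free energy (harmonic, 1 M) at ωB97M-V/def2-TZVP on geometries from B3LYP-D3(BJ)/def2-SVP in the gas phase, and a barrier is counted from the separated molecules. The climb comes out as a 31.3 kcal/mol barrier in free energy (harmonic, 1 M) above the separated molecules at ωB97M-V/def2-TZVP//B3LYP-D3(BJ)/def2-SVP in the gas phase. Set against this number, the blind forecast of 27.0 kcal/mol for the barrier in free energy (harmonic, 1 M) above the separated molecules at ωB97M-V/def2-TZVP//B3LYP-D3(BJ)/def2-SVP in the gas phase lies 4.3 kcal/mol under the calculated value.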